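`Cc1ccc(Sc2nc3ccccc3cc2[CH:6]=[O:1])cc1.[RuH:5]1<-2<-3<-4<-5<-6(<-[NH2:3]CC[N]1S(=O)(c1ccc(cc1)C)=O)<-[c]1(C)[cH]6[c]5(C)[cH]4[c]2(C)[cH]13`

Our organic partner is a quinoline aldehyde, with the aldehyde carbon C6 on the ring carbon beside the one that carries a tolyl thioether, and it sits apart from its partner, a ruthenium hydride complex: `Cc1ccc(Sc2nc3ccccc3cc2[CH:6]=[O:1])cc1.[RuH:5]1<-2<-3<-4<-5<-6(<-[NH2:3]CC[N]1S(=O)(c1ccc(cc1)C)=O)<-[c]1(C)[cH]6[c]5(C)[cH]4[c]2(C)[cH]13>>Cc1ccc(Sc2nc3ccccc3cc2[CH2:6][OH:1])cc1.[Ru:5]<-1<-2<-3<-4<-56([NH:3]CC[N]6S(c6ccc(cc6)C)(=O)=O)<-[cH]6[c]1(C)[cH]5[c]4([cH]2[c]36C)C`.

What happens here is the reduction of a carbonyl group by a ruthenium hydride and the amine bound beside it. The ligands on Ru5 at the start include mesitylene and a tosylated ethylenediamine, and Ru5 also carries the hydride H5 and the amine N3, which bears H3. A neural network potential named OrbMol v2 supplied geometries and energies. As drawn, C6-H5 and O1-H3 form, and Ru5-H5 and N3-H3 break. At the start and at the end the two drawn molecules make up a single complex.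

The forecaster was given the drawing, the kind of step, the method and a note on the starting form, but no number. The forecaster judged the hydride H5 strongly hydridic, reasoning that the electron-rich mesitylene ring and the sulfonamide nitrogen together fed the metal, while the sulfonyl group acidified H3 on N3 for delivery to O1. It regarded the aldehyde as a strong acceptor, open at C6 and seated on an electron-poor quinoline, with the thioether donating only modestly, adding some crowding and perhaps offering dispersion contact with the arene on the metal. It took the starting form to be a hydrogen-bonded complex with O1 held by H3, and reasoned that this hold was already banked in the reference. It expected a concerted but asynchronous passage through a ring of atoms, with the hydride moving first and the proton following. It reasoned that charge separation in the gas phase kept the barrier from vanishing, while amido donation stabilised the vacant site on the metal, and it settled on a modest barrier. It judged the saddle fairly early given the reactive aldehyde, with the hydride still far from C6 and only a little stretched from Ru5.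

Now the calculation. C6-H5 is 1.21 Å at the transition state. On C6-H5 at the transition state the forecaster named 1.65 Å, which is 0.44 Å too long. Ru5-H5 is 1.89 Å at the transition state. The guess for Ru5-H5 in the transition structure, 1.73 Å, came out 0.16 Å too short. At the saddle point O1-H3 reads 1.28 Å, and at the saddle point N3-H3 reads 1.21 Å. O1-C6 is 1.33 Å at the transition state, and at the saddle point Ru5-N3 is 2.08 Å. At the saddle point the angle Ru5-H5-C6 comes to 150°, and the angle N3-H3-O1 measures 167° at the saddle. The hydride still bridges metal and carbon at the transition state, nearer to carbon, while the proton is on the move. A stop on the way, at an ion pair in which only the hydride has moved, is not ruled out by this method, and it would mean a second saddle point. Bond lengths at the start and the end are left out, as too few were checked.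

The energies come last. OrbMol v2 imitates ωB97M-V/def2-TZVPD, and a small network taught at that level on similar steps corrected the electronic energies. Zero-point energy is not part of the electronic energies, while a hydrogen moves in this step. Barriers count from the starting form, as gas-phase electronic energy. The step needs a climb of 16.4 kcal/mol to the saddle point. Just one starting conformer and arrangement of the partners was followed. The guess for the barrier, 7.0 kcal/mol, turned out 9.4 kcal/mol too low. End minus start comes to 0.3 kcal/mol, and the two count as level.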